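Which bonds change, and between which labelled atoms, in `C[C:4](C#N)=[N+:5]=[N-:7].C1CC[C:8](=[S:6])C1>>C[C@@:4]1(C#N)[N:5]=[N:7][C:8]2(CCCC2)[S:6]1`? In the diazo compound, C4 carries a methyl group and a cyano group and is doubly bonded to N5, which bears the positive formal charge; N7, the terminal nitrogen, bears the negative one. In the thiocarbonyl partner, C8 is doubly bonded to S6, a terminal sulfur, and belongs to a ring of five carbon atoms, with a methylene group on either side. As drawn, from left to right, this step is a 1,3-dipolar cycloaddition of a diazo compound to a thiocarbonyl group. Two bonds form: C4-S6 and N7-C8. C4-N5 drops to a single bond, and S6-C8 drops to a single bond. The new ring of the product runs through C4, N5, N7, C8 and S6. In it, C4 is a stereocentre bearing the methyl group, the cyano group, N5 and S6; C8 bears S6, N7 and its two methylene neighbours and is the spiro atom shared by the two rings; N5 and N7 are formally neutral. Both barriers count from the separated molecules, at B3LYP-D3(BJ)/def2-SVP in the gas phase, with geometries and harmonic frequencies of that level; in this class two molecules meet at the saddle point. The energy that vibrations keep at absolute zero, the zero-point energy, differs between starting point and saddle point: that difference is added to the electronic barrier. This step's barrier goes from 5.3 kcal/mol in electronic energy to 6.4 kcal/mol with zero-point energy: by +1.1 kcal/mol. 44 steps of the class are counted: their median correction is +1.4 kcal/mol, and four of five run from +1.0 kcal/mol to +1.8 kcal/mol; this step's correction lies inside that range. With only the electronic barrier of a further step in hand: add 1.4 kcal/mol, keep 0.4 kcal/mol as margin; at least four of five counted steps lay inside. Checked on this step itself: 6.7 kcal/mol from the rule, 6.4 kcal/mol from the calculation, a distance of 0.3 kcal/mol, inside the margin.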